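`O=[C:5]=[CH:3]F.COCC[CH:6]=[O:8]`

Two bonds have to be made: C3-C6 forms between the fluorine-bearing carbon of the ketene `O=[C:5]=[CH:3]F` and the carbonyl carbon of the aldehyde `COCC[CH:6]=[O:8]`, and C5-O8 closes between the ketene carbon that bears the oxygen and the aldehyde oxygen. No bond breaks outright in the drawn structures. C3-C5 drops to a single bond, and C6-O8 drops to a single bond. The product `COCC[C@H:6]1[O:8][C:5](=O)[C@@H:3]1F` holds a four-membered ring of C6, C3, C5 and O8, with fluorine on C3, the carbonyl oxygen on C5 and the methoxyethyl chain on C6.

The saddle point of this step and the minima on both sides were optimised at B3LYP-D3(BJ)/def2-SVP, in the gas phase. The other two levels, ωB97M-V/def2-TZVP and ωB97X-D/6-311+G(d,p), are single points on those geometries. What does each of these two levels do to the barrier of this step? How high is that barrier at each of the three? And what becomes of the reaction energy, the gap between the separate molecules of the two sides?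

Barriers are counted from the separated molecules; unless something else is named they are given in electronic energy, in the gas phase, at B3LYP-D3(BJ)/def2-SVP. The shifts come ahead of the barriers themselves, taken one level at a time. Set against B3LYP-D3(BJ)/def2-SVP, ωB97M-V/def2-TZVP//B3LYP-D3(BJ)/def2-SVP raises the barrier, counted from the separated molecules, by 5.1 kcal/mol, both in electronic energy in the gas phase. The second single-point level has a shift of its own. Set against B3LYP-D3(BJ)/def2-SVP, ωB97X-D/6-311+G(d,p)//B3LYP-D3(BJ)/def2-SVP raises the barrier, counted from the separated molecules, by 6.2 kcal/mol, both in electronic energy in the gas phase. With the shifts in hand, the barriers themselves can be set down for all three levels. The barrier in electronic energy above the separated molecules in the gas phase, always with the saddle point and the minima on both sides as optimised at B3LYP-D3(BJ)/def2-SVP, comes to 4.6 kcal/mol at B3LYP-D3(BJ)/def2-SVP, 9.8 kcal/mol at ωB97M-V/def2-TZVP and 10.8 kcal/mol at ωB97X-D/6-311+G(d,p).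

Now the far end of the step, where the four-membered ring stands closed and the saddle point plays no part. The calculation gives a -46.9 kcal/mol reaction energy in electronic energy between the separate, relaxed molecules of the two sides at B3LYP-D3(BJ)/def2-SVP in the gas phase. Next comes a -47.1 kcal/mol reaction energy in electronic energy between the separate, relaxed molecules of the two sides at ωB97M-V/def2-TZVP//B3LYP-D3(BJ)/def2-SVP in the gas phase. The remaining level yields a -46.5 kcal/mol reaction energy in electronic energy between the separate, relaxed molecules of the two sides at ωB97X-D/6-311+G(d,p)//B3LYP-D3(BJ)/def2-SVP in the gas phase.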